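`CO[C:5](=[O:3])[CH-:1][N+:8]#[C:6]c1ccc([N+](=O)[O-])cc1`

The atoms to watch for a new bond are C6 and O3, and the bonds to rewrite around them are C6-N8, C5-O3 and C1-C5, in this step: `CO[C:5](=[O:3])[CH-:1][N+:8]#[C:6]c1ccc([N+](=O)[O-])cc1>>CO[c:5]1[o:3][c:6](-c2ccc([N+](=O)[O-])cc2)[n:8][cH:1]1`.

As drawn, from left to right, this step is a ring closure of a C-acyl nitrile ylide to an oxazole.

The left side is one open chain, with C5, C1, N8 and C6 in a row and O3 as the carbonyl oxygen of a methyl ester on C5. C1 bears one hydrogen and a formal negative charge, and N8 bears a formal positive charge. C6 bears a phenyl ring with a nitro group para to that bond. The right side is also one molecule, a five-membered ring holding one oxygen and one nitrogen. C6-O3 is the new bond, and it joins the carbonyl oxygen to the carbon at the far end of the chain. The drawing breaks no bond outright. C5-O3 drops to a single bond. With the ring written in alternating single and double bonds, C1-C5 rises to a double bond and C6-N8 goes from triple to double. In that same drawing, the formal charges on C1 and N8 are gone. At C5, the methoxy oxygen of the ester now stands on a ring carbon, and at C6 the nitrophenyl group does too. C1 is the one ring carbon that bears a hydrogen.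

Geometries, harmonic frequencies and energies are all computed at B3LYP-D3(BJ)/def2-SVP in the gas phase; the two reaction energies told here are taken between the reactant and the product, each at its lowest located minimum, as the product side's energy less the reactant side's; throughout this class one molecule becomes another. The correction of this step is +2.1 kcal/mol: its reaction energy is -23.9 kcal/mol in electronic energy and -21.8 kcal/mol with zero-point energy. Zero-point energy is what vibrations hold even at absolute zero, and the correction is its change from the reactant side to the product side; no molecule is gained or lost here, so the correction reflects stiffer or softer vibrations, not more or fewer of them. Over 17,607 computed steps of every class in which one molecule becomes another (up to 26 non-hydrogen atoms), the corrections have their median at 0.0 kcal/mol; -0.9 kcal/mol to +1.9 kcal/mol holds four in five; a step of an unknown class can go by the rule by the count of molecules: its electronic reaction energy alone, with a margin of 1.9 kcal/mol. Within the class, over 54 counted steps, the correction has its median at +2.2 kcal/mol; +1.8 kcal/mol to +2.5 kcal/mol holds four of five; the step told here stands inside that range. The class's own rule puts the reaction energy with zero-point energy of a further step of the class at its electronic reaction energy plus 2.2 kcal/mol, margin 0.4 kcal/mol, that range's farthest reach from its median, which covers at least four in five of the counted steps; a margin here is on the correction alone, not on the reaction energy's own accuracy. Here the rule by the count of molecules leaves -23.9 kcal/mol as it stands, and the calculation gives -21.8 kcal/mol: a gap of 2.1 kcal/mol, outside that rule's margin of 1.9 kcal/mol. The class's rule on this step: -23.9 kcal/mol plus 2.2 kcal/mol gives -21.7 kcal/mol, which lies 0.1 kcal/mol from the computed -21.8 kcal/mol, inside the class's margin of 0.4 kcal/mol; on this step the class's rule is the closer of the two. On the same geometries the more reliable ωB97M-V/def2-TZVP gives this step an electronic reaction energy of -31.6 kcal/mol.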